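`CC[C:6](CC)=[N+:7]([O-])[O-].C[CH:8]=[O:2]`

Question: what barrier, what length of the forming C6-C8 bond and what position of the transition state on the path belong to the step `CC[C:6](CC)=[N+:7]([O-])[O-].C[CH:8]=[O:2]>>CC[C:6](CC)([N+:7](=O)[O-])[C@@H:8](C)[O-:2]`?

Answer. The forecaster could see the two structures, the bonds that change, the level, the medium and what was asked; it could see no number of the calculation. The step drawn here, read from left to right, is an addition of a nitronate to an aldehyde, the carbon-carbon step of the Henry reaction. Partner A is `CC[C:6](CC)=[N+:7]([O-])[O-]`, which bears C6 and N7, and partner B is `C[CH:8]=[O:2]`, which bears O2 and C8.

Read from the drawing, C6 carries two ethyl groups and a double bond to N7, and N7 carries two oxygens. C8 carries a methyl group and a hydrogen and stands double-bonded to O2. C6-C8 is the new bond. C8-O2 drops to a single bond, and O2 ends as the negatively charged oxygen of the product. C6-N7 drops to a single bond as well, and the bond from N7 to one of its oxygens rises to a double bond. C6 then holds two ethyl groups, N7 and C8.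

The forecaster reasoned that two ethyl groups on C6 would cost energy and would push the transition state later. It reasoned that a delocalized anion turning into a localized alkoxide would argue against a very early transition state. The forecaster argued that a reactive aldehyde with only a methyl group beside C8 should keep the barrier from growing large. The forecaster expected C6 to approach C8 closely before charge could shift onto O2. It guessed one figure for the barrier and one for the C6-C8 distance at the transition state. The forecaster concluded that the transition state would be central, neither clearly reactant-like nor product-like.

For the energies, what follows is electronic energy at ωB97M-V/def2-TZVP on geometries from B3LYP-D3(BJ)/ma-def2-SVP (with p functions on hydrogen) in a conductor-like polarizable continuum model of dimethyl sulfoxide wherever nothing else is named, with each barrier counted from the complex of the two partners; the geometries were optimised in that medium too. The path runs in one stage. The step carries a reaction energy in electronic energy between the minima at the two ends of the path at ωB97M-V/def2-TZVP//B3LYP-D3(BJ)/ma-def2-SVP (with p functions on hydrogen) in a conductor-like polarizable continuum model of dimethyl sulfoxide that comes to 6.7 kcal/mol.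

Reaching the saddle point costs each partner some distortion. The electronic distortion energy of partner B at B3LYP-D3(BJ)/ma-def2-SVP (with p functions on hydrogen) in a conductor-like polarizable continuum model of dimethyl sulfoxide, 20.3 kcal/mol, is larger than that of partner A, 13.0 kcal/mol. Beside these stands an electronic interaction energy of -29.7 kcal/mol between the two distorted partners at the transition state at B3LYP-D3(BJ)/ma-def2-SVP (with p functions on hydrogen) in a conductor-like polarizable continuum model of dimethyl sulfoxide. The medium enters the climb as well: going from the gas phase to a conductor-like polarizable continuum model of dimethyl sulfoxide at B3LYP-D3(BJ)/ma-def2-SVP (with p functions on hydrogen), both on the geometries optimised in a conductor-like polarizable continuum model of dimethyl sulfoxide, in electronic energy, raises the barrier, counted from the separated molecules, by 10.4 kcal/mol.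

The height of the saddle point is the first item of the question. Keeping the structures of the saddle point and of the minima on both sides as B3LYP-D3(BJ)/ma-def2-SVP (with p functions on hydrogen) gave them, the barrier in electronic energy above the complex of the two partners in a conductor-like polarizable continuum model of dimethyl sulfoxide is 8.8 kcal/mol at B3LYP-D3(BJ)/ma-def2-SVP (with p functions on hydrogen), 9.5 kcal/mol at M06-2X/def2-TZVP, 6.2 kcal/mol at PBE0-D3(BJ)/def2-TZVP, 9.8 kcal/mol at ωB97X-D/def2-TZVP and 9.1 kcal/mol at ωB97M-V/def2-TZVP. The blind forecast of 14.0 kcal/mol for the barrier in electronic energy above the complex of the two partners at ωB97M-V/def2-TZVP//B3LYP-D3(BJ)/ma-def2-SVP (with p functions on hydrogen) in a conductor-like polarizable continuum model of dimethyl sulfoxide was 4.9 kcal/mol too high.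

The forming bond is the second item. The optimised structures have C6-C8 measuring 1.72 Å at the product end of the path and C6-C8 measuring 1.91 Å at the transition state. On that distance, the forecast of 2.05 Å for C6-C8 was 0.14 Å too long, which counts as a hit.

The position on the path remains. By bond order is meant the Wiberg bond order in the IAO basis, by charge the IAO charge, at B3LYP-D3(BJ)/ma-def2-SVP (with p functions on hydrogen). The saddle point has a bond order of 0.55 for C6-C8 at the transition state, next to a bond order of 1.07 for C6-N7 and a bond order of 1.37 for C8-O2. C6-C8 has made 74% of its change in bond order. The blind forecast that the transition state would be central does not hold: the transition state is late.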